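`C[C@H:9]1[C:7](=[O:8])[CH2:6][CH:1]=[C:2]1c1cc(F)cc(F)c1`

Notes to self, this one saddle point at several levels. Start with the ketone as drawn, a ring of five atoms. C7 is the carbonyl carbon and carries O8. One neighbour of C7 is C9, which bears a methyl group and one hydrogen. The other neighbour is C6, a plain methylene. C6 is joined to C1, an alkene carbon with one hydrogen, and the double bond runs from C1 to C2. C2 bears a phenyl ring with two fluorines, both meta to the point of attachment, and it closes the ring by its bond to C9. So the methyl group sits on a neighbour of the carbonyl carbon, and the aryl group sits one atom further along.

The step in full: `C[C@H:9]1[C:7](=[O:8])[CH2:6][CH:1]=[C:2]1c1cc(F)cc(F)c1>>C/[CH:9]=[C:2](/c1cc(F)cc(F)c1)[CH:1]=[CH2:6].[C-:7]#[O+:8]`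

The step drawn here, read from left to right, is a cheletropic loss of carbon monoxide from a cyclic ketone to a diene.

Reading the two sides: C9-C7 breaks and C6-C7 breaks, and C7 departs with O8 as carbon monoxide, where C7-O8 is drawn as a triple bond. The remaining chain runs C9, C2, C1, C6. C9-C2 rises to a double bond, C1-C6 rises to a double bond, and C2-C1 drops to a single bond.

The saddle point and the minima on both sides were optimised at B3LYP-D3(BJ)/def2-SVP, and every other level here is a single point on those geometries. Two questions stay open. How high is this saddle point above the ketone, and how far does that number differ from level to level? Barriers are counted from the reactant at its lowest located minimum; unless something else is named they are given in electronic energy, in the gas phase, at B3LYP-D3(BJ)/def2-SVP.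

At the geometry's own level, the calculation gives a 57.5 kcal/mol barrier in electronic energy above the reactant at its lowest located minimum at B3LYP-D3(BJ)/def2-SVP in the gas phase. The ketone going to the diene and carbon monoxide comes with a 31.5 kcal/mol reaction energy in electronic energy between the separate, relaxed molecules of the two sides at B3LYP-D3(BJ)/def2-SVP in the gas phase.

Now keep the functional of the geometry and swap the basis set. What happens to the barrier? The saddle point carries a 55.7 kcal/mol barrier in electronic energy above the reactant at its lowest located minimum at B3LYP-D3(BJ)/6-31G(d)//B3LYP-D3(BJ)/def2-SVP in the gas phase. The two sides of the step come with a 31.1 kcal/mol reaction energy in electronic energy between the separate, relaxed molecules of the two sides at B3LYP-D3(BJ)/6-31G(d)//B3LYP-D3(BJ)/def2-SVP in the gas phase. Going from B3LYP-D3(BJ)/def2-SVP to B3LYP-D3(BJ)/6-31G(d)//B3LYP-D3(BJ)/def2-SVP, in electronic energy in the gas phase, lowers the barrier, counted from the reactant at its lowest located minimum, by 1.7 kcal/mol.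

Two levels remain, and each changes functional and basis set at once. What do they give for the same step? Next in line, the saddle point carries a 57.4 kcal/mol barrier in electronic energy above the reactant at its lowest located minimum at M06-2X/def2-TZVP//B3LYP-D3(BJ)/def2-SVP in the gas phase. For the two sides there is a 25.1 kcal/mol reaction energy in electronic energy between the separate, relaxed molecules of the two sides at M06-2X/def2-TZVP//B3LYP-D3(BJ)/def2-SVP in the gas phase. Going from B3LYP-D3(BJ)/def2-SVP to M06-2X/def2-TZVP//B3LYP-D3(BJ)/def2-SVP, in electronic energy in the gas phase, moves the barrier, counted from the reactant at its lowest located minimum, by 0.1 kcal/mol, which counts as about the same.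

Then the remaining functional. Here the saddle point carries a 60.5 kcal/mol barrier in electronic energy above the reactant at its lowest located minimum at PBE0-D3(BJ)/def2-TZVP//B3LYP-D3(BJ)/def2-SVP in the gas phase. The two sides come with a 35.9 kcal/mol reaction energy in electronic energy between the separate, relaxed molecules of the two sides at PBE0-D3(BJ)/def2-TZVP//B3LYP-D3(BJ)/def2-SVP in the gas phase. Going from B3LYP-D3(BJ)/def2-SVP to PBE0-D3(BJ)/def2-TZVP//B3LYP-D3(BJ)/def2-SVP, in electronic energy in the gas phase, raises the barrier, counted from the reactant at its lowest located minimum, by 3.0 kcal/mol.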